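On the reactant side sit methanol and a small urea-like molecule, a carbonyl carbon that carries an amino group and a nitroso group: `C[OH:5].N[C:6](=[O:7])[N:4]=[O:9]>>C[O:5][N:4]1[O:9][C:6]1(N)[OH:7]`. The product is a three-membered ring of nitrogen, oxygen and carbon, with a methoxy group on the nitrogen and a hydroxyl group on the carbon. As drawn, O5-N4, C6-O9 and H5-O7 form, and O5-H5 breaks. In the calculation, where the path begins, the two partners lie side by side in one complex.

The Wiberg bond orders (IAO basis, at B3LYP-D3(BJ)/def2-SVP) of the bonds that change, each at the reactant end of the path, at the transition state and at the product end: O5-N4 0.05, 0.65, 1.03; C6-O9 0.07, 0.33, 0.89; H5-O7 0.04, 0.63, 0.80; O5-H5 0.82, 0.22, 0.05; N4-O9 1.91, 1.28, 0.89; C6-O7 1.70, 1.28, 1.05.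

Over the bonds that form or break (O5-N4, C6-O9, H5-O7 and O5-H5), and not over those that only change their order, the synchronicity at the transition state comes to 0.83; at 1 all of them would have gone through the same share of their change in bond order.

The IAO charges on the named atoms, at B3LYP-D3(BJ)/def2-SVP, in e, again at the reactant end of the path, the transition state and the product end: N4 0.07, 0.02, -0.01; O9 -0.22, -0.44, -0.38; C6 0.48, 0.54, 0.59; O7 -0.45, -0.43, -0.51; H5 0.34, 0.35, 0.36; O5 -0.52, -0.39, -0.28.

O9 is the terminal oxygen of the nitroso group, double-bonded to N4 in the drawing, and it ends as the ring oxygen next to the former carbonyl carbon; among the named atoms O9 has become more negative by 0.22 e on the way to the transition state, more than any other. O5 is the methanol oxygen, the one that carries the methyl group, gives up H5 and ends bonded to the ring nitrogen; among the named atoms O5 has become more positive by 0.13 e on the way to the transition state, more than any other.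

Reactant end of the path, transition state, product end: in that order, the sum of the Wiberg orders of the changing bonds that end at one atom: O9 (C6-O9 and N4-O9): 1.98, 1.61, 1.78, the transition state's the lowest of the three; O5 (O5-N4 and O5-H5): 0.87, 0.87, 1.08, the transition state's neither the lowest nor the highest of the three by as much as 0.10.

For the passage of methanol and the nitroso compound through the six-atom ring of reacting atoms, the computed result is a barrier in electronic energy above the separated molecules at ωB97M-V/def2-TZVP//B3LYP-D3(BJ)/def2-SVP in the gas phase that comes to 38.8 kcal/mol.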